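In `CC[C:7](C(=O)OC)=[N+:9]=[N-:5]` the carbon C7 carries an ethyl group and an ester group, and it is bonded to N9, which is bonded in turn to the terminal nitrogen N5. In `FC(F)[C:3]#[CH:2]` the triple bond runs between C2, which bears a hydrogen, and C3, which bears the difluoromethyl group. The two molecules can meet in two ways, and each way closes a five-membered ring that holds C7, N9 and N5. One way is the substituted carbon at nitrogen path, `CC[C:7](C(=O)OC)=[N+:9]=[N-:5].FC(F)[C:3]#[CH:2]>>CC[C@:7]1(C(=O)OC)[N:9]=[N:5][C:3](C(F)F)=[CH:2]1`, in which C7-C2 forms and N5-C3 forms. The other is the substituted carbon at carbon path, `CC[C:7](C(=O)OC)=[N+:9]=[N-:5].FC(F)[C:3]#[CH:2]>>CC[C@@:7]1(C(=O)OC)[N:9]=[N:5][CH:2]=[C:3]1C(F)F`, in which C7-C3 forms and N5-C2 forms. Two bonds form on each path, the same atoms take part, and the pairing is what differs. In both drawn products C7-N9 drops to a single bond and C2-C3 drops to a double bond. The difluoromethyl group stands on the ring carbon bonded to N5 in one product and on the ring carbon bonded to C7 in the other.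

The forecaster reasoned that the diazo compound would be the nucleophilic component, with its reactive density mainly on C7. The forecaster argued that the difluoromethyl group would polarise the triple bond and leave C2 as the more electron-deficient end. It reasoned that C7 should reach toward C2 and that N5 should close onto C3. The forecaster thought that C7 with its two groups would sit poorly beside C3 with its difluoromethyl group, because the approach would have to twist away from ideal overlap. It reasoned that C7 beside the bare C2 would leave the difluoromethyl group next to the slender N5. The forecaster expected that the substituted carbon at nitrogen path would have the lower barrier, and it argued that the two effects would reinforce each other.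

Unless something else is named, an energy here is an electronic energy at ωB97M-V/def2-TZVP on geometries from B3LYP-D3(BJ)/def2-SVP in the gas phase and a barrier is counted from the separated molecules. The blind forecast that the substituted carbon at nitrogen path would have the lower barrier does not hold: the barrier in electronic energy above the separated molecules at ωB97M-V/def2-TZVP//B3LYP-D3(BJ)/def2-SVP in the gas phase on the substituted carbon at nitrogen path, 13.8 kcal/mol, and that on the substituted carbon at carbon path, 14.1 kcal/mol, are about the same.

Each path can now be followed to its saddle point. At the transition state of each path the reacting atoms form a ring of five atoms, and the carbonyl group on C7 is s-trans. By bond order is meant the Wiberg bond order in the IAO basis, by charge the IAO charge, at B3LYP-D3(BJ)/def2-SVP. One saddle point has 2.19 Å for C7-C2 and 2.30 Å for N5-C3 at the transition state of the substituted carbon at nitrogen path. The other has 2.28 Å for C7-C3 and 2.20 Å for N5-C2 at the transition state of the substituted carbon at carbon path. C7-C3 and N5-C2 are about equally far along at the transition state of the substituted carbon at carbon path. The transition state is early in both paths.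

With these geometries in view, the question of the gap returns. The barrier in electronic energy above the separated molecules at ωB97M-V/def2-TZVP//B3LYP-D3(BJ)/def2-SVP in the gas phase of the substituted carbon at carbon path and that of the substituted carbon at nitrogen path lie 0.3 kcal/mol apart, which counts as about the same. The substituted carbon at nitrogen path and the substituted carbon at carbon path lie too close to name a winner.

Next come the charges. The two paths are about the same in the charge on C7 and the charge on N5, all at the transition state. The two carbons of the former triple bond can be read path by path. One saddle point carries a charge of -0.20 e on C2 at the transition state of the substituted carbon at nitrogen path and a charge of -0.10 e on C3. The other carries a charge of -0.19 e on C2 at the transition state of the substituted carbon at carbon path and a charge of -0.11 e on C3.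

The products remain to be compared, two rings that differ in the position of the difluoromethyl group. For these two rings, the reaction energy in electronic energy between the separate, relaxed molecules of the two sides at ωB97M-V/def2-TZVP//B3LYP-D3(BJ)/def2-SVP in the gas phase on the substituted carbon at nitrogen path, -52.0 kcal/mol, and that on the substituted carbon at carbon path, -52.7 kcal/mol, are about the same. A final pair of numbers returns to the saddle points. Set beside the barriers already given, the barrier in electronic energy above the separated molecules at B3LYP-D3(BJ)/def2-SVP in the gas phase on the substituted carbon at nitrogen path, 10.5 kcal/mol, is higher than that on the substituted carbon at carbon path, 9.3 kcal/mol.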